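I start with the drawing: `Clc1ccccc1[N:1]=[N+:9]=[N-:3].C[C:6]#[CH:7]>>C[c:6]1[n:1](-c2ccccc2Cl)[n:9][n:3][cH:7]1`. N1 carries a phenyl ring with a chlorine on the ring carbon next door. N9 is the middle nitrogen of the azide, and N3 is its free end. C6 carries the methyl group. C7 carries the hydrogen. That fixes the pairing: N1-C6 forms and N3-C7 forms. So the aryl nitrogen ends up beside the methyl carbon. The product ring holds five atoms: N1, N9, N3, C7 and C6.

The step drawn here, read from left to right, is a 1,3-dipolar cycloaddition of an azide to an alkyne.

What should that cost? Both partners would have to distort before the new bonds could form. The forecaster reasoned that neither partner was strongly activated. The methyl group beside the aryl-bearing nitrogen and its ortho chlorine should push the barrier up a little. And how far down should the product lie? The forecaster expected a strongly downhill step, with the triple bond and the azide traded for two new sigma bonds in a heterocycle. It expected the methyl group and the twist between the two rings to trim that a little.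

I fix the convention before any number: unless the sentence names something else, read every energy as electronic energy at ωB97M-V/def2-TZVP on geometries from B3LYP-D3(BJ)/def2-SVP in the gas phase and every barrier as measured from the separated molecules. I go to the saddle point, where the calculation gives an 18.4 kcal/mol barrier in electronic energy above the separated molecules at ωB97M-V/def2-TZVP//B3LYP-D3(BJ)/def2-SVP in the gas phase. On that climb, the blind forecast of 26.5 kcal/mol for the barrier in electronic energy above the separated molecules at ωB97M-V/def2-TZVP//B3LYP-D3(BJ)/def2-SVP in the gas phase was 8.1 kcal/mol too high.

Now I ask where the count begins. Two partners can start apart, or they can start as a complex. I take the complex as my zero and read a 23.6 kcal/mol barrier in electronic energy above the complex of the two partners at ωB97M-V/def2-TZVP//B3LYP-D3(BJ)/def2-SVP in the gas phase. Both counts describe one saddle point. The same question comes up at the level that made the geometries. Counted from the complex of the two partners the barrier in electronic energy at B3LYP-D3(BJ)/def2-SVP in the gas phase is 6.4 kcal/mol higher than counted from the separated molecules. Keep basis-set superposition in mind: with a double-zeta basis, partners that sit close use each other's basis functions, so the complex and the saddle point both come out a few kcal/mol too low relative to the separated molecules.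

Next I hold the structures fixed and change only the method. One set of structures, the saddle point and the minima on both sides as optimised at B3LYP-D3(BJ)/def2-SVP, gives a barrier in electronic energy above the separated molecules in the gas phase of 13.3 kcal/mol at B3LYP-D3(BJ)/def2-SVP, 10.9 kcal/mol at B3LYP-D3(BJ)/6-31G(d), 13.3 kcal/mol at PBE0-D3(BJ)/def2-SVP and 18.4 kcal/mol at ωB97M-V/def2-TZVP. I take the shifts one at a time, each against the level of the geometries. Going from B3LYP-D3(BJ)/def2-SVP to B3LYP-D3(BJ)/6-31G(d)//B3LYP-D3(BJ)/def2-SVP, in electronic energy in the gas phase, lowers the barrier, counted from the separated molecules, by 2.4 kcal/mol. Going from B3LYP-D3(BJ)/def2-SVP to PBE0-D3(BJ)/def2-SVP//B3LYP-D3(BJ)/def2-SVP, in electronic energy in the gas phase, moves the barrier, counted from the separated molecules, by 0.0 kcal/mol: the two values count as about the same.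

Last question: where does the step lead? The path closes on a reaction energy that comes to -67.8 kcal/mol in electronic energy between the minima at the two ends of the path at ωB97M-V/def2-TZVP//B3LYP-D3(BJ)/def2-SVP in the gas phase. The same two ends give a reaction energy that comes to -64.6 kcal/mol in electronic energy between the minima at the two ends of the path at B3LYP-D3(BJ)/def2-SVP in the gas phase. The separated sides give a reaction energy that comes to -73.0 kcal/mol in electronic energy between the separate, relaxed molecules of the two sides at ωB97M-V/def2-TZVP//B3LYP-D3(BJ)/def2-SVP in the gas phase. The blind forecast of -57.0 kcal/mol for the reaction energy in electronic energy between the separate, relaxed molecules of the two sides at ωB97M-V/def2-TZVP//B3LYP-D3(BJ)/def2-SVP in the gas phase was 16.0 kcal/mol too high.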